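Start with what sits around the two atoms that must meet. The first molecule, `c1cc[n:9]cc1`, is a six-membered ring with one nitrogen and no substituent at all. The second, `[Cl:6][CH2:3]C1CCCC1`, is a five-membered carbon ring carrying a chloromethyl arm. In the labelled drawing, N9 has only ring carbons as neighbours, and those carbons carry hydrogen. C3 is a methylene carbon that holds Cl6 on one side and a ring carbon on the other, and that ring carbon has one hydrogen and two more ring neighbours. Written out, the step is `c1cc[n:9]cc1.C1CCC([CH2:3][Cl:6])C1>>c1cc[n+:9]([CH2:3]C2CCCC2)cc1.[Cl-:6]`. The N9-C3 bond forms and the C3-Cl6 bond breaks, so N9 ends up with a positive charge and Cl6 leaves as chloride. As drawn, from left to right, this step is a Menshutkin-type alkylation of an azine at nitrogen by an alkyl halide.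

How high should the climb be, judged from the drawing alone? The forecaster pictured N9 pushing chloride off C3 in one move. It reasoned that the branch one atom away from C3 would get in the way of the incoming nitrogen. It argued that chloride would be a moderate leaving group and that the carbon-chlorine bond would be fairly strong. It also expected a moderate nucleophile, with nothing on the ring to help it. The forecaster concluded that these points should fix the height of the climb. For the far end of the path, the forecaster pictured an ion pair that the polar continuum would hold well. It assumed that the new carbon-nitrogen bond would be worth about as much as the lost carbon-chlorine bond. It also expected the branched alkyl group to erode the energy released slightly. The forecaster concluded that the step should run downhill.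

Now to the calculation. Unless something else is named, an energy here is an electronic energy at ωB97M-V/def2-TZVP on geometries from B3LYP-D3(BJ)/ma-def2-SVP (with p functions on hydrogen) in a conductor-like polarizable continuum model of acetonitrile, and a barrier is counted from the complex of the two partners; the geometries were optimised in that medium too. The calculation gives a 24.4 kcal/mol barrier in electronic energy above the complex of the two partners at ωB97M-V/def2-TZVP//B3LYP-D3(BJ)/ma-def2-SVP (with p functions on hydrogen) in a conductor-like polarizable continuum model of acetonitrile. The blind forecast of 25.0 kcal/mol for the barrier in electronic energy above the complex of the two partners at ωB97M-V/def2-TZVP//B3LYP-D3(BJ)/ma-def2-SVP (with p functions on hydrogen) in a conductor-like polarizable continuum model of acetonitrile came out 0.6 kcal/mol too high, which counts as a hit.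

The saddle point can be read at other levels on the same geometries. With the saddle point and the minima on both sides kept as optimised at B3LYP-D3(BJ)/ma-def2-SVP (with p functions on hydrogen), the barrier in electronic energy above the complex of the two partners in a conductor-like polarizable continuum model of acetonitrile comes to 17.8 kcal/mol at B3LYP-D3(BJ)/ma-def2-SVP (with p functions on hydrogen), 19.8 kcal/mol at B3LYP-D3(BJ)/def2-TZVP, 25.3 kcal/mol at ωB97X-D/def2-TZVP and 24.4 kcal/mol at ωB97M-V/def2-TZVP.

The continuum is the last thing varied. Going from the gas phase to a conductor-like polarizable continuum model of dichloromethane at B3LYP-D3(BJ)/ma-def2-SVP (with p functions on hydrogen), both on the geometries optimised in a conductor-like polarizable continuum model of acetonitrile, in electronic energy, lowers the barrier, counted from the complex of the two partners, by 7.5 kcal/mol. Next, going from the gas phase to a conductor-like polarizable continuum model of acetonitrile at B3LYP-D3(BJ)/ma-def2-SVP (with p functions on hydrogen), both on the geometries optimised in a conductor-like polarizable continuum model of acetonitrile, in electronic energy, lowers the barrier, counted from the complex of the two partners, by 8.5 kcal/mol. Last, going from the gas phase to a conductor-like polarizable continuum model of water at B3LYP-D3(BJ)/ma-def2-SVP (with p functions on hydrogen), both on the geometries optimised in a conductor-like polarizable continuum model of acetonitrile, in electronic energy, lowers the barrier, counted from the complex of the two partners, by 8.6 kcal/mol.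

That leaves where the path ends, at `c1cc[n+](CC2CCCC2)cc1` beside `[Cl-]`. The step has a reaction energy of -23.4 kcal/mol in electronic energy between the minima at the two ends of the path at B3LYP-D3(BJ)/ma-def2-SVP (with p functions on hydrogen) in a conductor-like polarizable continuum model of acetonitrile. It also has a reaction energy of -16.2 kcal/mol in electronic energy between the minima at the two ends of the path at ωB97M-V/def2-TZVP//B3LYP-D3(BJ)/ma-def2-SVP (with p functions on hydrogen) in a conductor-like polarizable continuum model of acetonitrile. The blind forecast of -8.0 kcal/mol for the reaction energy in electronic energy between the minima at the two ends of the path at ωB97M-V/def2-TZVP//B3LYP-D3(BJ)/ma-def2-SVP (with p functions on hydrogen) in a conductor-like polarizable continuum model of acetonitrile came out 8.2 kcal/mol too high.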